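Start with what the drawing of `[H]/N=[CH:4]\[N:2](O)/[C:9](N)=[N:7]/[H]` shows. N2 carries a hydroxyl group and sits between two carbons. One is C4, a carbon with one hydrogen and a double bond out to an imine nitrogen. The other is C9, which holds an amino group and a double bond to N7, itself an imine nitrogen bearing a hydrogen. In the product `[H]/N=[CH:4]\[NH:7]/[C:9](N)=[N:2]/O` the formimidoyl carbon C4 has changed hands. The C4-N7 bond forms and the N2-C4 bond breaks. The double bond at C9 moves as well: N2-C9 rises to a double bond, and C9-N7 drops to a single bond. N2 keeps its hydroxyl group throughout and ends as an oxime-type nitrogen, while N7 keeps its hydrogen and becomes the bridge between C4 and C9.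

C4 travels from one nitrogen on C9 to the other, so at the saddle point the reacting atoms N2, C4, N7 and C9 form a ring of four atoms. The saddle point and the minima on both sides were optimised at B3LYP-D3(BJ)/def2-SVP in the gas phase.

How high is the climb for such a shift? What do the other two levels give for the same step? What does the dispersion term contribute?

A word on conventions: what follows is electronic energy at B3LYP-D3(BJ)/def2-SVP in the gas phase wherever nothing else is named, with each barrier counted from the minimum at the reactant end of the path.

For this migration of C4, the barrier in electronic energy above the minimum at the reactant end of the path in the gas phase, always with the saddle point and the minima on both sides as optimised at B3LYP-D3(BJ)/def2-SVP, comes to 44.8 kcal/mol at B3LYP-D3(BJ)/def2-SVP, 44.0 kcal/mol at B3LYP/def2-SVP and 45.2 kcal/mol at M06-2X/def2-TZVP.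

The reaction energy comes next. The geometry's own level yields a -5.0 kcal/mol reaction energy in electronic energy between the minima at the two ends of the path at B3LYP-D3(BJ)/def2-SVP in the gas phase. With the dispersion term left out the calculation has a -5.8 kcal/mol reaction energy in electronic energy between the minima at the two ends of the path at B3LYP/def2-SVP//B3LYP-D3(BJ)/def2-SVP in the gas phase. The third level returns a -6.4 kcal/mol reaction energy in electronic energy between the minima at the two ends of the path at M06-2X/def2-TZVP//B3LYP-D3(BJ)/def2-SVP in the gas phase.

Now the shifts in the barrier. On the dispersion term, at B3LYP-D3(BJ)/def2-SVP, in electronic energy, the D3(BJ) dispersion term moves the barrier, counted from the minimum at the reactant end of the path, by 0.8 kcal/mol, which counts as about the same. As for the third level, going from B3LYP-D3(BJ)/def2-SVP to M06-2X/def2-TZVP//B3LYP-D3(BJ)/def2-SVP, in electronic energy in the gas phase, moves the barrier, counted from the minimum at the reactant end of the path, by 0.3 kcal/mol, which counts as about the same.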